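Notes on this one, for later. The forecaster saw the structures, the bonds that change, the level, the medium and what was asked. It saw no number of the calculation: no energy, no length, no charge.

The reaction as drawn: `CC[C:8]#[N+:9][CH2-:2].C/[CH:7]=[CH:3]/C1OCCO1>>CC[C:8]1=[N:9][CH2:2][C@@H:7](C)[C@@H:3]1C1OCCO1`.

The step drawn here, read from left to right, is a 1,3-dipolar cycloaddition of a nitrile ylide to an alkene.

Partner A is `[CH2-:2][N+:9]#[C:8]CC`, which bears C2, C8 and N9, and partner B is `C/[CH:7]=[CH:3]/C1OCCO1`, which bears C3 and C7.

Reading the labels: C2 is a methylene end bonded to N9, N9 is bonded to C8, and C8 carries the ethyl group. In the other molecule, C7 carries a methyl group, C3 carries an acetal ring with two oxygens, and the double bond joins C7 to C3. Two bonds form, C8-C3 and C2-C7, while C3-C7 drops to a single bond and C8-N9 drops from a triple to a double bond. The product is a five-membered ring holding one nitrogen. The methyl group and the acetal ring stay on their carbons.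

The forecaster reasoned that the nitrile ylide would be a strongly nucleophilic dipole. It thought most of the filled frontier orbital would sit on C2, which is probably mistaken: in a simple nitrile ylide that orbital is usually largest on the nitrile carbon, here C8. The C2-C7 bond was expected to be the tighter of the two at the transition state, and C8-C3 was expected to stay long. The forecaster thought the methyl on C7 and the acetal ring on C3 would put little polarization on the alkene. It reasoned that the orbital gap would be wider than with an electron-poor partner, and that the electronic barrier would not be tiny. The forecaster expected a further entropic penalty in the gas phase because two molecules would give up translational and rotational freedom. Those two costs should give the free-energy barrier that it guessed. The forecaster argued that two pi bonds becoming two sigma bonds would make the step strongly exothermic, so the transition state should not be late. It concluded that unequal bonding and the orbital gap would place the transition state in the central region.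

Now the calculation. Here the level is ωB97M-V/def2-TZVP//B3LYP-D3(BJ)/def2-SVP in the gas phase, energies are told in free energy (harmonic, 1 M) and a barrier is measured from the separated molecules, save where something else is named.

On the frontier orbitals, the gap from the HOMO of partner A to the LUMO of partner B at B3LYP-D3(BJ)/def2-SVP, 5.5 eV, is smaller than the gap from the HOMO of partner B to the LUMO of partner A at B3LYP-D3(BJ)/def2-SVP, 6.8 eV. For the cost of reshaping each molecule at the saddle point, the electronic distortion energy of partner A at B3LYP-D3(BJ)/def2-SVP in the gas phase, 9.8 kcal/mol, is larger than that of partner B, 5.9 kcal/mol. Set against that is an electronic interaction energy of -13.8 kcal/mol between the two distorted partners at the transition state at B3LYP-D3(BJ)/def2-SVP in the gas phase.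

Now the height of the climb. Level after level on the same structures (the saddle point and the minima on both sides, from B3LYP-D3(BJ)/def2-SVP), the barrier in free energy (harmonic, 1 M) above the separated molecules in the gas phase reads 13.0 kcal/mol at B3LYP-D3(BJ)/def2-SVP, 15.2 kcal/mol at B3LYP-D3(BJ)/def2-TZVP, 15.3 kcal/mol at M06-2X/6-311+G(d,p), 13.9 kcal/mol at PBE0-D3(BJ)/def2-TZVP and 16.0 kcal/mol at ωB97M-V/def2-TZVP. The blind forecast of 24.0 kcal/mol for the barrier in free energy (harmonic, 1 M) above the separated molecules at ωB97M-V/def2-TZVP//B3LYP-D3(BJ)/def2-SVP in the gas phase was 8.0 kcal/mol too high.

For the full step the calculation has a reaction energy of -61.0 kcal/mol at ωB97M-V/def2-TZVP//B3LYP-D3(BJ)/def2-SVP in the gas phase, in free energy (harmonic, 1 M), between the separate, relaxed molecules of the two sides. Between those two ends, the path runs in one stage.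

Next comes the geometry of the saddle point, one forming bond at a time. The optimised structure has C8-C3 at 2.44 Å at the transition state. The forecast of 2.60 Å for C8-C3 was 0.16 Å too long. The other new bond comes in as C2-C7 at 2.54 Å. The forecast of 2.22 Å for C2-C7 was 0.32 Å too short. For scale, the finished ring carries C8-C3 at 1.53 Å at the product end of the path and C2-C7 at 1.55 Å.

Bond orders are the next thing to look at. Charges are IAO charges and bond orders are Wiberg bond orders in the IAO basis, at B3LYP-D3(BJ)/def2-SVP. At the saddle point the calculation has C8-C3 with a bond order of 0.21 at the transition state and C2-C7 with a bond order of 0.22. The two bonds already present in the reactants stand at C3-C7 with a bond order of 1.66 and C2-N9 with a bond order of 1.43. Charge has moved as well: partner A has given up 0.12 e of charge at the transition state, and partner B has taken up 0.12 e of charge at the transition state. On the atom level, the ethyl-bearing carbon shows -0.06 e on C8 at the reactant end of the path and then 0.07 e on C8 at the transition state.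

How far have the forming bonds come? C8-C3 has covered 21% of the way to its product bond order, and C2-C7 has covered 23% of the way to its product bond order. The two forming bonds have made 22% of their change in bond order on average, with a synchronicity of 0.96 at the transition state. C2-C7 and C8-C3 are about equally far along at the transition state. The blind forecast that the transition state would be central does not hold: the transition state is early.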